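Start with the drawing of `CC(=O)[C@@:2]1([O:6][C:9](C)=[O:8])CCCC[CH2:5]1`. C2 is a carbon of a six-membered ring, and besides its two ring bonds it carries an acetyl group and an acetate oxygen, O6. That oxygen is joined to C9, and C9 bears the carbonyl oxygen O8 and a methyl group. Next to C2 in the ring stands C5, a methylene carbon that holds H5.

The reaction as drawn is `CC(=O)[C@@:2]1([O:6][C:9](C)=[O:8])CCCC[CH2:5]1>>C[C:9]([OH:8])=[O:6].CC(=O)[C:2]1=[CH:5]CCCC1`. As drawn, from left to right, this step is an ester pyrolysis (syn elimination of an acid from a carboxylic or carbonic ester).

Reading the two sides against each other, O8 takes H5 from C5. H5-O8 forms, H5-C5 breaks and C2-O6 breaks as well. C5-C2 rises to a double bond in the ring, O6-C9 rises to a double bond and C9-O8 drops to a single bond. At the transition state the reacting atoms form a ring of six atoms.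

From the structures one would expect a tertiary carbon like C2 to give up O6 readily. The forecaster reasoned that positive character at C2 would be better stabilized than at a secondary carbon, and it expected the acetyl group to help the product side through conjugation with the new double bond. The forecaster concluded that the barrier should sit somewhat below that of a simple secondary acetate. The forecaster expected C2-O6 to change before H5-C5 because charge building at C2 should drive the step. It reasoned that H5 would be pulled over late, once O8 became basic. The forecaster pictured a late transition state on a path of a single stage with no intermediate.

Now to the path. Unless something else is named, an energy here is an electronic energy at B3LYP-D3(BJ)/def2-SVP in the gas phase, and a barrier is counted from the minimum at the reactant end of the path. Bond orders are Wiberg bond orders in the IAO basis and charges are IAO charges.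

Look at C2-O6, H5-C5 and H5-O8: 50% into the stretch of the path in which the bonds change, the electronic energy at B3LYP-D3(BJ)/def2-SVP in the gas phase stands at 34.2 kcal/mol above the minimum at the reactant end of the path; H5-O8 is 1.57 Å long (bond order 0.14), H5-C5 is 1.14 Å long (0.71), C2-O6 is 2.04 Å long (0.42).

Where along the stretch does the transition state lie? The transition state lies at 62% of the stretch of the path in which the bonds change. The blind forecast that the transition state would be late does not hold: the three forming and breaking bonds have made 50% of their change in bond order at the transition state, on average: by that measure (under 40% early, over 60% late) it is central; where it lies on the way, in per cent of the stretch, is another measure.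

How high is the climb to that transition state? The computed answer is a barrier in electronic energy above the minimum at the reactant end of the path at ωB97M-V/def2-TZVP//B3LYP-D3(BJ)/def2-SVP in the gas phase that comes to 42.8 kcal/mol. Beside it stands a barrier in electronic energy above the minimum at the reactant end of the path at B3LYP-D3(BJ)/def2-SVP in the gas phase that comes to 36.6 kcal/mol. The blind forecast of 42.0 kcal/mol for the barrier in electronic energy above the minimum at the reactant end of the path at B3LYP-D3(BJ)/def2-SVP in the gas phase was 5.4 kcal/mol too high.

How do the three drawn bond changes run along the stretch? C2-O6 reaches half of its change at 48% of the stretch of the path in which the bonds change, and H5-C5 reaches half of its change at 64% of that stretch. H5-O8 reaches half of its change at 66% of that stretch. The blind forecast that C2-O6 would change before H5-C5 along the path has the numbers leaning in its favor: they put C2-O6 ahead, though not by enough on every measure for a firm call. As for the shape of the path, the forecast that the path would run in one stage holds: the path has a single stage.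

Then look again at H5-O8, H5-C5 and C2-O6: 99% into the stretch of the path in which the bonds change, the electronic energy at B3LYP-D3(BJ)/def2-SVP in the gas phase stands at 14.9 kcal/mol above the minimum at the reactant end of the path; H5-O8 is 0.98 Å long (bond order 0.77), H5-C5 is 1.90 Å long (0.05), C2-O6 is 2.36 Å long (0.03).

The point at 99% of that stretch is not the path's end: its energy stands 11.4 kcal/mol above the minimum at the product end of the path. The step comes with a reaction energy of 3.5 kcal/mol in electronic energy between the minima at the two ends of the path at B3LYP-D3(BJ)/def2-SVP in the gas phase.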